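The bonds to be made and broken are read from the labels of the reaction `C[NH:2][CH:5](C)[N:8]=[C:4](N)N>>C[NH:2][C:4](N)(N)/[N:8]=[CH:5]\C`: N2-C4 is made and C5-N2 is broken. What changes in this step is this: a carbon-nitrogen bond forms, a carbon-nitrogen bond breaks, a carbon-nitrogen single bond becomes a double bond and a carbon-nitrogen double bond becomes a single bond; the class of this step holds steps that start from one molecule, taken from a public data set and computed anew, that share one pattern of such changes with it. The sorting looks at the changing bonds and at which of them share an atom, at nothing beyond in the molecule; the members hold up to 10 non-hydrogen atoms. The reactant is an open-chain molecule with a guanidine unit at its core. C4 is the central carbon of that unit: it carries two unsubstituted amino groups and a double bond to N8. N8 bears no hydrogen and links C4 to C5. C5 is a saturated carbon with one hydrogen, a methyl group, N8 and N2 on it. N2 is a secondary amine nitrogen, with one hydrogen and a methyl group beside its bond to C5. The methylamino group is the part that changes its place: it leaves C5 and attaches to C4, across N8. At the saddle point the reacting atoms form a ring of four atoms. In the product, C4-N8 drops to a single bond and C5-N8 rises to a double bond; C4 is now a saturated carbon bearing four nitrogen atoms, and C5 is an imine carbon with one hydrogen and a methyl group. Counted from the minimum at the reactant end of the path: electronic energies, gas phase, geometries from B3LYP-D3(BJ)/def2-SVP throughout. Between B3LYP/def2-SVP and B3LYP-D3(BJ)/def2-SVP this step's barrier moves by -0.9 kcal/mol: from 70.9 kcal/mol to 70.0 kcal/mol. For that change the class's median is -0.7 kcal/mol over 116 steps computed alike; eight of ten lie between -2.3 kcal/mol and 0.0 kcal/mol; this step lies inside that span. The class's median move, -0.7 kcal/mol, is smaller than the allowance, so it is the allowance that counts; take the barrier at B3LYP/def2-SVP of a next step computed alike and add the median of its class; the barrier at B3LYP-D3(BJ)/def2-SVP should lie within 1.6 kcal/mol of that: it held in eight of ten or more of these steps. Left as it stands, this step's 70.9 kcal/mol at B3LYP/def2-SVP lies 0.9 kcal/mol from its barrier at B3LYP-D3(BJ)/def2-SVP; adding the median gives 70.2 kcal/mol and leaves 0.2 kcal/mol: within the allowance. This step is itself among the 116 steps counted.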